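Notes on `FC(F)(F)c1ccc(CC[S@@H+:9][SiH2-:7])cc1>>FC(F)(F)c1ccc(CC[S:9][SiH3:7])cc1`. Two bonds to track as drawn: Si7-H9 has to form and S9-H9 has to break, with H9 going from S9 to Si7 in the same step.

As drawn, from left to right, this step is a shift of a hydrogen from sulfur to silicon in the Lewis adduct of a silylene with a single thiol molecule, the second half of the insertion into the S-H bond, computed in the gas phase.

Reading the left side: S9 holds three bonds, to the chain carbon, to Si7 and to H9, and carries a formal plus charge. Si7 holds S9 and two hydrogens and carries a formal minus charge. On the right both formal charges are gone, S9 holds two bonds, and Si7 carries three hydrogens. Si7-S9 is drawn single on both sides. The two-carbon chain and the ring with its trifluoromethyl group, para to the chain, are drawn alike on both sides.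

The saddle point and the minima on both sides were optimised at B3LYP-D3(BJ)/def2-SVP, and every other level here is a single point on those structures. What I want to keep from this: how high is the barrier at each level, and how far does each level sit from the geometry's own? The setting, unless another is named: electronic energy, B3LYP-D3(BJ)/def2-SVP, the gas phase, with a barrier measured from the reactant at its lowest located minimum.

Shifts come first. My order is the two levels that differ only in basis set, then the remaining one. Starting with that pair, with B3LYP-D3(BJ)/def2-SVP as the reference, M06-2X/6-311+G(d,p)//B3LYP-D3(BJ)/def2-SVP gives a barrier, counted from the reactant at its lowest located minimum, that is 1.5 kcal/mol higher, in electronic energy in the gas phase. For the other member of the pair, with B3LYP-D3(BJ)/def2-SVP as the reference, M06-2X/6-31G(d)//B3LYP-D3(BJ)/def2-SVP gives a barrier, counted from the reactant at its lowest located minimum, that is 3.8 kcal/mol higher, in electronic energy in the gas phase. For the remaining level, with B3LYP-D3(BJ)/def2-SVP as the reference, ωB97M-V/def2-TZVP//B3LYP-D3(BJ)/def2-SVP gives a barrier, counted from the reactant at its lowest located minimum, that is 3.7 kcal/mol higher, in electronic energy in the gas phase.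

Now the barriers themselves, with the geometry's own level at the head of the line. For the hydrogen crossing from S9 to Si7, keeping the structures of the saddle point and of the minima on both sides as B3LYP-D3(BJ)/def2-SVP gave them, the barrier in electronic energy above the reactant at its lowest located minimum in the gas phase is 16.9 kcal/mol at B3LYP-D3(BJ)/def2-SVP, 18.4 kcal/mol at M06-2X/6-311+G(d,p), 20.7 kcal/mol at M06-2X/6-31G(d) and 20.6 kcal/mol at ωB97M-V/def2-TZVP.

Last item: what does the whole step come to, from the left side of the drawing to the right? The calculation assigns it a -42.9 kcal/mol reaction energy between the reactant and the product, each at its lowest located minimum, in electronic energy at B3LYP-D3(BJ)/def2-SVP in the gas phase. Next in my order comes a -45.2 kcal/mol reaction energy between the reactant and the product, each at its lowest located minimum, in electronic energy at M06-2X/6-311+G(d,p)//B3LYP-D3(BJ)/def2-SVP in the gas phase. The other member of the pair gives a -46.0 kcal/mol reaction energy between the reactant and the product, each at its lowest located minimum, in electronic energy at M06-2X/6-31G(d)//B3LYP-D3(BJ)/def2-SVP in the gas phase. The remaining level closes the notes with a -44.3 kcal/mol reaction energy between the reactant and the product, each at its lowest located minimum, in electronic energy at ωB97M-V/def2-TZVP//B3LYP-D3(BJ)/def2-SVP in the gas phase.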